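`O=[C:3]([CH:6]=[N+:8]=[N-:4])[CH2:7]CC1CCC1>>[N:4]#[N:8].O=[C:3]=[CH:6][CH2:7]CC1CCC1`

`O=[C:3]([CH:6]=[N+:8]=[N-:4])[CH2:7]CBr>>[N:4]#[N:8].O=[C:3]=[CH:6][CH2:7]CBr`

Read from left to right, both reactions drawn here are of one class: each is a Wolff rearrangement.

The cyclobutyl member and the bromo member share one reacting core: each reactant is a diazo ketone in which the carbonyl carbon C3 carries the oxygen, the diazo carbon C6 and the methylene carbon C7. C6 bears one hydrogen and the chain of N8 and N4, with a formal positive charge on N8 and a formal negative charge on N4. In both reactions the C6-N8 bond breaks, which frees N8 and N4 as a unit. The C7-C3 bond breaks and the C7-C6 bond forms, which shifts C7 and its chain from C3 to C6. C3-C6 rises to a double bond. C7 is also bonded to one other methylene carbon, which carries no label and has no bond drawn as changing. The one group that differs stands on this carbon: a four-membered carbon ring joined through one ring carbon in the cyclobutyl member, a bromine atom in the bromo member. It is separated from C7, an atom that gains one bond and loses one, by that methylene carbon. The products of each reaction are dinitrogen, with a triple bond between N8 and N4, and a ketene, in which C3 is double-bonded to the oxygen and to C6, and C6 carries its hydrogen and the chain that starts at C7.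

Either member's barrier starts from the reactant at its lowest located minimum; all barriers here are electronic energies from one level, B3LYP-D3(BJ)/def2-SVP; no lower barrier is named where the two lie within 1.0 kcal/mol; the energies in both media rest on the geometries optimised in the gas phase. In the gas phase the barrier is 43.6 kcal/mol for the cyclobutyl member and 44.7 kcal/mol for the bromo member; the gap is 1.1 kcal/mol, and the lower barrier is the cyclobutyl member's. In a conductor-like polarizable continuum model of acetonitrile, the cyclobutyl member has a barrier of 42.8 kcal/mol and the bromo member one of 44.7 kcal/mol: the cyclobutyl member has the lower barrier, by 1.9 kcal/mol. The change from the gas phase to the conductor-like model of acetonitrile moves the cyclobutyl member's barrier by -0.8 kcal/mol and the bromo member's by 0.0 kcal/mol; the gap, the bromo member's barrier less the cyclobutyl member's, goes from +1.1 kcal/mol to +1.9 kcal/mol: a move of 0.8 kcal/mol. With 65 pairs of 69 reactions of this class counted, a single barrier moves by a median of 0.5 kcal/mol, the gap of a pair by a median of 0.3 kcal/mol, signs left aside; eight of ten gaps stay within 0.7 kcal/mol; taken over the 24 pairs whose gap is called in the gas phase: the same order in the conductor-like model of acetonitrile in 19, the other order in none, too close to call in 5; this pair is among those counted. If a further pair of this class is in question, the gap in the conductor-like model of acetonitrile is estimated as the gap in the gas phase, plus or minus 0.7 kcal/mol in eight cases of ten; against a gap's 0.3 kcal/mol, a barrier's own median move is 0.5 kcal/mol: more, but not twice as much; these numbers leave aside how near the continuum model comes to the truth. Here the gap moves by 0.8 kcal/mol, which is beyond the allowance of 0.7 kcal/mol; the pair's order holds: the cyclobutyl member has the lower barrier in the gas phase and in the conductor-like model of acetonitrile.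

How often such an estimate holds was counted on some computed cases of the class; for further cases it may hold less often.

With the geometries unchanged, a better level, ωB97M-V/def2-TZVP, gives gas-phase barriers of 33.4 kcal/mol for the cyclobutyl member and 34.5 kcal/mol for the bromo member.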